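`O=[c:6]1[o:9][c:1](-c2ccc(Cc3ccccc3)o2)[n:3][s:7]1`

Are C1-O9 and S7-C6 the bonds that have to be broken, and does any bond have to be made, in `O=[c:6]1[o:9][c:1](-c2ccc(Cc3ccccc3)o2)[n:3][s:7]1>>O=[C:6]=[O:9].c1ccc(Cc2ccc([C:1]#[N+:3][S-:7])o2)cc1`?

The step drawn here, read from left to right, is a loss of carbon dioxide from a 1,3,4-oxathiazol-2-one to a nitrile sulfide.

Both bonds are lost: C1-O9 breaks and S7-C6 breaks. No bond forms between two atoms that were apart on the left. Between atoms still bonded on the right, C6-O9 rises to a double bond, and C1-N3, drawn double on the left, is drawn triple on the right.

What is the molecule on the left? It has a five-membered ring of two carbons, one oxygen, one nitrogen and one sulfur. In ring sequence its atoms are C6, O9, C1, N3 and S7, with S7 bound back to C6.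

What sits at the reacting atoms? C6 carries a doubly bound oxygen outside the ring. C1 carries a furan ring, attached at a carbon next to the furan oxygen. The other carbon next to that oxygen bears a benzyl group, a methylene linking the furan to a phenyl ring. None of the five atoms of the first ring bears a hydrogen.

What stands on the right? There are two separate molecules. One is carbon dioxide, with C6 at its centre, doubly bound to O9 and to the oxygen it carried outside the ring. The other is the nitrile sulfide, a chain of C1, N3 and S7 hanging from the furan ring. N3 has a formal positive charge, and S7 ends the chain with a formal negative charge.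

By reaction energy is meant the difference between the separate, relaxed molecules of the two sides; all energies are electronic energies in the gas phase; the geometries come from B3LYP-D3(BJ)/def2-SVP and stay the same at both levels. The reaction energy of this step is 13.4 kcal/mol at B3LYP-D3(BJ)/def2-SVP, 21.8 kcal/mol at ωB97M-V/def2-TZVP: the reaction energy shifts by +8.4 kcal/mol. In this class, with 261 steps counted, the shift has a median of +7.5 kcal/mol, eight of ten from +6.1 kcal/mol to +9.0 kcal/mol; this step, one of those counted, lies inside that span. For a further step of this class, the reaction energy at ωB97M-V/def2-TZVP is estimated as the one at B3LYP-D3(BJ)/def2-SVP plus 7.5 kcal/mol, allowing 1.5 kcal/mol (how far the span above reaches from its median); what the margin covers is the shift's spread among the counted steps, not the error of either level. This step by the rule: 13.4 kcal/mol plus 7.5 kcal/mol comes to 20.9 kcal/mol; at ωB97M-V/def2-TZVP the calculation gives 21.8 kcal/mol, 0.9 kcal/mol away, inside the margin.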